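The question: what is the barrier of the step below, when one saddle point can be quoted as several correct numbers?

The step as drawn is `c1coc(/[CH:4]=[CH:6]/[CH:5]=[CH2:7])c1.CNC(=O)[CH:9]=[CH2:2]>>CNC(=O)[C@H:9]1[C@H:4](c2ccco2)[CH:6]=[CH:5][CH2:7][CH2:2]1`. A furan ring sits on C4, at one end of the chain C4, C6, C5, C7, and the other end of that chain, C7, is a methylene end. In the second molecule a methylcarbamoyl group sits on C9, and its neighbour C2 is a methylene end. C7-C2 forms and C4-C9 forms, so a ring closes through C4, C6, C5, C7, C2 and C9. C5-C6 rises to a double bond. C7-C5 drops to a single bond, C6-C4 drops to a single bond, and C2-C9 drops to a single bond. The product carries the furan ring on C4 and the methylcarbamoyl group on the neighbouring ring carbon C9. The step drawn here, read from left to right, is a Diels-Alder reaction. At the transition state the reacting atoms form a ring of six atoms, and the arrangement is exo, with the carbonyl group on C9 s-cis.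

How high does this saddle point lie? From which starting point is that height counted? How far does the number move when the level changes on the same geometries?

Throughout, unless the sentence names something else, read every energy as electronic energy at ωB97M-V/def2-TZVP on geometries from B3LYP-D3(BJ)/def2-SVP in the gas phase and every barrier as measured from the separated molecules. The calculation gives the step a barrier of 14.9 kcal/mol above the separated molecules, in electronic energy at ωB97M-V/def2-TZVP//B3LYP-D3(BJ)/def2-SVP in the gas phase.

The two partners also form a complex, and that minimum at the reactant end of the path is a starting point of its own. Counted from this complex, the same saddle point carries a barrier of 19.5 kcal/mol above the complex of the two partners, in electronic energy at ωB97M-V/def2-TZVP//B3LYP-D3(BJ)/def2-SVP in the gas phase. The gap between the two zeros can also be stated at the level on which the geometries were optimised. Counted from the complex of the two partners the barrier in electronic energy at B3LYP-D3(BJ)/def2-SVP in the gas phase is 6.1 kcal/mol higher than counted from the separated molecules. Keep basis-set superposition in mind: with a double-zeta basis, partners that sit close use each other's basis functions, so the complex and the saddle point both come out a few kcal/mol too low relative to the separated molecules.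

Now the level of theory: what does each one give on unchanged structures? One set of structures, the saddle point and the minima on both sides as optimised at B3LYP-D3(BJ)/def2-SVP, gives a barrier in electronic energy above the separated molecules in the gas phase of 7.4 kcal/mol at B3LYP-D3(BJ)/def2-SVP, 11.2 kcal/mol at ωB97X-D/def2-SVP, 15.0 kcal/mol at ωB97X-D/def2-TZVP and 14.9 kcal/mol at ωB97M-V/def2-TZVP. Each of these values can also be stated as a shift. Taken against the geometry's own level, in electronic energy in the gas phase, the change from B3LYP-D3(BJ)/def2-SVP to ωB97X-D/def2-SVP//B3LYP-D3(BJ)/def2-SVP raises the barrier, counted from the separated molecules, by 3.8 kcal/mol. In the same way, in electronic energy in the gas phase, the change from B3LYP-D3(BJ)/def2-SVP to ωB97X-D/def2-TZVP//B3LYP-D3(BJ)/def2-SVP raises the barrier, counted from the separated molecules, by 7.6 kcal/mol.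

Where does the step lead? The path has a reaction energy of -39.3 kcal/mol between the minima at the two ends of the path, in electronic energy at ωB97M-V/def2-TZVP//B3LYP-D3(BJ)/def2-SVP in the gas phase. The geometry's own level gives a reaction energy of -34.1 kcal/mol between the minima at the two ends of the path, in electronic energy at B3LYP-D3(BJ)/def2-SVP in the gas phase.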